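On seeing `CC(C)(O[C@@:9]([O-:7])(Oc1ccccc1)[NH2+:4][C@H]([C@@H]1C(F)([C@H]1C(O)=O)F)C(O)=O)C.[c:10]1([nH:5]cccc1)=[O:3]>>c1ccccc1O[C@:9](OC(C)(C)C)([NH:4][C@@H](C(=O)O)[C@H]1[C@H](C(=O)O)C1(F)F)[OH:7].c1c[n:5][c:10]([OH:3])cc1`, the forecaster thought of the two opposite charges on the substrate. In kind, the step is a proton relay through 2-pyridone which converts a zwitterionic tetrahedral adduct into the neutral one.

In the substrate, C9 carries O7 with its negative charge, N4 with its positive charge, a tert-butoxy group and a phenoxy group. In the pyridone, H5 sits on N5 and O3 is double-bonded to C10. As drawn, O7-H5 and H4-O3 form, while N4-H4 and N5-H5 break.

The forecaster reasoned that nothing would screen the two charges. The forecaster judged O7 extremely basic despite the oxygens beside it on C9, and it judged N4 acidic because of its place on that carbon and the nearby carboxylic acid and fluorinated cyclopropane. The forecaster argued that neutralising the charges should release a great deal of energy, and that the transition state should come very early. It pictured the two molecules as tightly held together, so that the remaining motion would be little more than a shift of protons. It reasoned that zero-point and thermal corrections would erase much of the electronic barrier.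

For the geometry, the forecaster expected the alkoxide oxygen to be the advanced partner. It reasoned that H5 should have largely left N5 at the saddle point. O7-H5 would then be only moderately stretched beyond a normal hydroxyl bond. The forecaster argued that O3 would become strongly basic only once N5 had given up its proton. H4 should therefore stay closer to N4, and H4-O3 should remain long.

Now for what a chemist wants to see from the calculation. OrbMol v2 (a neural network potential) gave both energies and geometries. The measure is gas-phase free energy (Grimme's treatment of low modes, 298 K, 1 atm), from the minimum on the reactant side, except where stated; in that minimum the molecules form a single complex.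

How high is the climb? This proton relay has a barrier of 1.7 kcal/mol. The blind forecast of 3.0 kcal/mol for the barrier was 1.3 kcal/mol too high. The path was followed from a single starting conformer.

Where do the protons sit? Take the two bonds that break. The reactants have N4-H4 at 1.05 Å at the path's start and N5-H5 measuring 1.05 Å at the start of the path. N5-H5 in the transition structure, 1.11 Å, is shorter than N4-H4, 1.31 Å.

Lengths alone give only part of the picture of the bonding. Bond orders are Wiberg values, computed with GFN2-xTB. On that measure the saddle point has N4-H4 with a bond order of 0.41 at the transition state and N5-H5 with a bond order of 0.66. H5 is thus still mostly on N5, against the guess that it would have largely left. The two carbon-oxygen bonds beside the moving protons appear as C9-O7 with a bond order of 1.22 and O3-C10 with a bond order of 1.33.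

That leaves the two bonds that form, and O7 is the place to look next. The new bond there shows O7-H5 with a bond order of 0.23. In the product the calculation yields O7-H5 at 1.00 Å at the product end. The saddle point has O7-H5 of length 1.42 Å at the saddle point. The forecast of 1.15 Å for O7-H5 was 0.27 Å too short.

The last atom to check is O3, which picks up H4. Its new bond shows H4-O3 with a bond order of 0.46. The product carries H4-O3 of length 0.99 Å in the path's last minimum. The optimised saddle point has H4-O3 of length 1.19 Å at the transition state. The guess of 1.40 Å for H4-O3 lay 0.21 Å too long. The forecast that the alkoxide oxygen would be the advanced partner did not hold, as the transfer of H4 to O3 leads. The potential aims to copy ωB97M-V/def2-TZVPD. To match DFT on similar steps, the energy of the saddle point was lowered by three tenths of a kcal/mol.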